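Two bonds have to be made in `CC[C:2]#[N+:7][CH2-:9].C[C:5]#[C:1]c1cccc(F)c1>>CC[C:2]1=[N:7][CH2:9][C:5](C)=[C:1]1c1cccc(F)c1`, C2-C1 and C9-C5, and none has to be broken. As drawn, from left to right, this step is a 1,3-dipolar cycloaddition of a nitrile ylide to an alkyne. The ylide is a three-atom chain. C9 is a methylene end with two hydrogens and the formal negative charge. N7, next to it, carries the formal positive charge. C2, at the other end, is tied to N7 by a triple bond and bears an ethyl group. The alkyne partner has C1 and C5 joined by a triple bond. C5 bears a methyl group. C1 bears a benzene ring with a fluorine atom meta to the point of attachment. The pairing as drawn puts the aryl-bearing C1 onto the ethyl-bearing C2, and the methyl-bearing C5 onto the methylene carbon C9. The product holds a new five-membered ring of C2, N7, C9, C5 and C1, and the formal charges are gone. C1-C5 is now a double bond, and the carbon-nitrogen triple bond of the ylide is drawn as a double bond as well. Among the ring atoms, C9 alone carries hydrogens. Gas phase, electronic energies, barriers from the separated molecules; the geometries come from B3LYP-D3(BJ)/def2-SVP. Between B3LYP/def2-SVP and B3LYP-D3(BJ)/def2-SVP this step's barrier moves by -8.0 kcal/mol: from 13.8 kcal/mol to 5.8 kcal/mol. Eight of ten of the 143 steps of its class computed alike show a move between -9.1 kcal/mol and -5.2 kcal/mol, with a median of -6.3 kcal/mol: this step lies inside that span. What carries over to a next step computed alike is the barrier at B3LYP/def2-SVP plus the class's median, with an allowance of 2.8 kcal/mol, as an estimate of the barrier at B3LYP-D3(BJ)/def2-SVP: eight of ten or more of the counted steps lay inside. With nothing added this step's barrier at B3LYP/def2-SVP lies 8.0 kcal/mol from the one at B3LYP-D3(BJ)/def2-SVP; the class's median brings it to 7.5 kcal/mol, which is 1.7 kcal/mol off: within the allowance. This step is not among the 143 steps counted.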